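`CN(C)[C:9]([O:5][C@H:3](C)[CH:7]=[CH2:2])=[CH2:6]`

At the saddle point six atoms make up the ring in which the bonds change, and that ring is a chair: C9, O5, C3, C7, C2 and C6. The reaction as drawn shows where those atoms come from: `CN(C)[C:9]([O:5][C@H:3](C)[CH:7]=[CH2:2])=[CH2:6]>>CN(C)[C:9](=[O:5])[CH2:6][CH2:2]/[CH:7]=[CH:3]/C`.

Read the left side the way you read any starting material, and start at C9. It carries the dimethylamino group, a single bond to O5 and a double bond to the methylene end C6. From O5 the chain goes on to C3, which bears a hydrogen and a methyl group and is the one stereocentre in the molecule. C3 is joined to C7, and C7 has a double bond to the methylene end C2. So the molecule has two double bonds, one at each end of a chain bridged by oxygen. The two methylene ends, C6 and C2, are the pair that meets.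

Now the right side. C6-C2 is the new bond, a plain carbon-carbon single bond between two methylene groups. O5-C3 breaks, so the oxygen is no longer tied to the carbon with the methyl group. With one bond made and one lost, the double bonds have to shift along the chain. C9-O5 rises to a double bond and C6-C9 drops to a single bond, and C9 ends up as the carbonyl carbon of the dimethylamide group. C3-C7 rises to a double bond and C7-C2 drops to a single bond, which leaves a trans double bond with the methyl group on C3. The stereocentre at C3 is gone. One molecule goes in and one comes out, built from the same atoms, with no reagent added and nothing lost. The question left is how high the climb over this chair is.

Each number in a solvent rests on single points at the gas-phase geometries, in electronic energy at B3LYP-D3(BJ)/def2-SVP, and is set against the gas phase; the barrier is counted from the minimum at the reactant end of the path; up to 0.5 kcal/mol counts as about the same. For this rearrangement the calculation finds a barrier of 17.6 kcal/mol in the gas phase. With the conductor-like model, acetonitrile lowers the barrier by 0.1 kcal/mol; toluene leaves it unchanged to the tenth of a kcal/mol: both count as about the same as in the gas phase. With SMD, acetonitrile lowers the barrier by 0.1 kcal/mol; toluene lowers it by 0.4 kcal/mol: both count as about the same as in the gas phase. Which of the two continuum models is used, the conductor-like one or SMD, moves the barrier by no more than 0.5 kcal/mol for either solvent. By charge is meant the IAO charge. The labelled atoms are O5 and the carbons C9, C6, C3, C7 and C2; at them C6-C2 forms, O5-C3 breaks, C9-O5 and C3-C7 rise to double bonds, and C6-C9 and C7-C2 drop to single bonds. The labelled atoms bear about as much charge, whatever its sign, at the transition state as at the reactant end of the path. Of every 100 steps computed alike whose labelled atoms bear about as much charge, signs aside, at the transition state, acetonitrile in the conductor-like model lowers the barrier in 51, leaves it about the same in 33 and raises it in 16: this step is one of the 33 with about the same barrier; in SMD acetonitrile leaves this step's barrier about the same.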